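`C[CH3:1].C[C:9](C)(O)[CH:5]=O`

What barrier does this step have, where does it stand among steps of its kind, and what can be allowed for on a next one? In ethane the reacting carbon C1 bears a methyl group and three hydrogens, one of them H1; in the aldehyde C9 bears two methyl groups and a hydroxyl group and is bonded to the formyl carbon C5, which carries the carbonyl oxygen and one hydrogen: `C[CH3:1].C[C:9](C)(O)[CH:5]=O>>C[CH:9](C)O.C[CH2:1][CH:5]=O`. What changes in this step is this: a carbon-carbon bond forms, a carbon-hydrogen bond forms, a carbon-carbon bond breaks and a carbon-hydrogen bond breaks; the class of this step holds steps that start from two molecules, taken from a public data set and computed anew, that share one pattern of such changes with it. For the class it counts which bonds change and which of them share an atom, nothing else in the molecules; no member has more than 10 non-hydrogen atoms.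

The two reactants are ethane, `C[CH3:1]`, and the hydroxy aldehyde `C[C:9](C)(O)[CH:5]=O`, with its tertiary alcohol carbon directly on the carbonyl group. C1-H1 breaks in ethane and C9-C5 breaks in the aldehyde, while C9-H1 forms between the molecules and C5-C1 forms as well. Each of these four bonds shares one atom with two of the others, and at the saddle point C1, H1, C9 and C5 make up a ring of four atoms. New in the products are a hydrogen on C9, which now bears two methyl groups and the hydroxyl group in `CC(C)O`, and a formyl group on C1, which is now the methylene carbon of `CCC=O`.

The geometries come from B3LYP-D3(BJ)/def2-SVP; the barriers, electronic energies in the gas phase, count from the separated molecules. From M06-2X/def2-TZVP to ωB97M-V/def2-TZVP this step's barrier goes from 83.4 kcal/mol to 85.2 kcal/mol: by +1.8 kcal/mol. Over 86 steps of the class, computed alike, that change has a median of +1.5 kcal/mol; its middle eight tenths run from +0.8 kcal/mol to +1.9 kcal/mol: this step lies inside that span. What to allow for on a next step of this class computed alike: 0.7 kcal/mol around the barrier at M06-2X/def2-TZVP with the class's median added, as in eight of ten or more of these steps. With nothing added this step's barrier at M06-2X/def2-TZVP lies 1.8 kcal/mol from the one at ωB97M-V/def2-TZVP; the class's median brings it to 84.9 kcal/mol, which is 0.3 kcal/mol off: within the allowance. This step is itself among the 86 steps counted.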